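I begin with what the forecaster had in front of it: the structures, the bonds that change and the question asked. It saw no number of the calculation. So I write down the same thing: `[Cl:7][c:3]1c2CC(C)(C)CCc2c(C(NCc2ncccc2OCC(F)(F)F)=O)n1C.[c:1]1([O-:5])ccccc1>>C1c2c(c(n(C)[c:3]2[O:5][c:1]2ccccc2)C(NCc2c(cccn2)OCC(F)(F)F)=O)CCC1(C)C.[Cl-:7]`. I read the left side. C3 belongs to a five-membered ring, sits next to the ring nitrogen and bears Cl7. O5 carries the negative charge of the phenoxide and is bonded to C1. I read the right side. O5 now sits on C3, and Cl7 stands alone as chloride. So C3-O5 forms and C3-Cl7 breaks. As drawn, the step is an attack of an anion at an aromatic carbon that bears a halogen.

Now the forecaster's reasoning, kept short. The forecaster reasoned that the pyrrole ring would be electron rich and so a poor acceptor for an anion. It thought the carboxamide on the other carbon beside the nitrogen would give the only real activation. The forecaster argued that the two partners would be strongly bound in the gas phase. It expected a contact between the phenoxide oxygen and the amide hydrogen. The forecaster reasoned that this contact could be kept only in part at the transition state. It also expected a loss of aromatic character in the pyrrole. The forecaster concluded that both costs would push the barrier up. Then the geometry. The forecaster reasoned that a poor acceptor ring would favour a saddle point with chloride departure well advanced. It expected C3-O5 to be largely formed there. It also expected C3-Cl7 to be clearly stretched.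

I have that reasoning fixed, so I turn to the calculation. OrbMol v2 (a neural network potential) produced the geometries and energies. The scale is gas-phase electronic energy, from the complex of both partners. I take the energy of the step now. The two sides differ by a reaction energy of -8.9 kcal/mol from one end of the path to the other, with the products together as one complex. For the climb, the calculation arrives at a barrier that comes to 27.4 kcal/mol. The blind forecast of 34.0 kcal/mol for the barrier lies 6.6 kcal/mol over the calculated value. Only one starting conformer and arrangement of the partners was followed.

Next I go to the bonds. Wiberg bond orders and charges were computed with GFN2-xTB. The saddle point carries C3-O5 with a bond order of 0.51 at the transition state, C3-Cl7 with a bond order of 0.85 and C1-O5 with a bond order of 1.18.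

Now the lengths, one bond at a time. On the chlorine side, I write down C3-Cl7 at 1.72 Å in the path's first minimum. Next comes C3-Cl7 at 1.81 Å at the saddle point. The guess of 2.20 Å for C3-Cl7 is 0.39 Å longer than the calculated value.

Now the oxygen side. The optimised product has C3-O5 at 1.37 Å at the path's end. The computed saddle point has C3-O5 of length 1.75 Å in the transition structure. The forecast of 1.80 Å for C3-O5 is 0.05 Å longer than the calculated value. The potential was trained to match ωB97M-V/def2-TZVPD. A shift fitted to DFT on similar steps lowered the energy of the saddle point by three tenths of a kcal/mol.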